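`N#CC[N:1]=[N+:2]=[N-:3].CCO[C:7](C)=[CH2:8]`

N1-C7 forms and N3-C8 forms: those are the two new bonds to make. In the same step, N1-N2 drops to a single bond and C7-C8 drops to a single bond. Nothing comes apart outright: every pair of atoms bonded in the reactants is still bonded in the product. Whole thing as drawn: `N#CC[N:1]=[N+:2]=[N-:3].CCO[C:7](C)=[CH2:8]>>CCO[C@@:7]1(C)[N:1](CC#N)[N:2]=[N:3][CH2:8]1`.

One reactant is the azide `N#CC[N:1]=[N+:2]=[N-:3]`, azidoacetonitrile. Its three nitrogens make a chain. N1 is the nitrogen bonded to carbon, and it carries a cyanomethyl group: a methylene carbon directly on N1, with the cyano group on that methylene. N2 is the middle nitrogen and has the formal positive charge. N3 is the bare end of the chain, with the formal negative charge and no substituent.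

The other reactant is the enol ether `CCO[C:7](C)=[CH2:8]`. Both of its groups sit on C7: the ethoxy group, attached through its oxygen, and a methyl group. C8 is the methylene end of the alkene, with two hydrogens and nothing else.

Product: `CCO[C@@:7]1(C)[N:1](CC#N)[N:2]=[N:3][CH2:8]1`. Note the five-membered ring, running C7, N1, N2, N3, C8 and back to C7, so three nitrogens in a row and two carbons. The formal charges are gone. The cyanomethyl group stays on N1, which is now a ring nitrogen, and the cyano group is untouched at its end. The ethoxy and methyl groups both stay on C7, now a saturated ring carbon and a stereocentre, drawn with one configuration. Its four different substituents are the ethoxy oxygen, the methyl group, N1 and C8. C8 is a ring methylene between C7 and N3. The two substituted ring atoms, N1 and C7, are neighbours.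

This reaction's class has a card, which rests on 47 reactions of our own computing; each is, as drawn, a 1,3-dipolar cycloaddition of an azide to an alkene, and has a path that joins its two ends; all of them are computed here along the path that bonds the substituted carbon of the alkene to the substituted nitrogen of the azide, and pair an azide with a 1,1-disubstituted alkene. The level is ωB97M-V/def2-TZVP//B3LYP-D3(BJ)/def2-SVP in the gas phase, the energies are electronic, and a barrier counts from the separated molecules. Eight of ten barriers of the card lie between 16.1 kcal/mol and 21.1 kcal/mol; the median is 18.1 kcal/mol. As an estimate for a member left out, the median of the others has a mean absolute error of 2.1 kcal/mol; for 57% of the members it lies within two kcal/mol. Made without this reaction, the estimate is 18.3 kcal/mol. Computed for this reaction itself, the barrier is 17.3 kcal/mol. This barrier lies inside the span in which eight of ten of the card's barriers lie. The estimate came out 1.0 kcal/mol too high, a miss smaller than the card's mean error of 2.1 kcal/mol. At the saddle point, for N1-C7 eight of ten of the card's reactions have 2.15 Å to 2.27 Å, the card estimates 2.20 Å, and the calculation gives 2.37 Å; for N3-C8 eight of ten of the card's reactions have 1.99 Å to 2.12 Å, the card estimates 2.06 Å, and the calculation gives 2.03 Å. Judged by how far the bond changes have come, the transition state is early.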